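The forecaster saw the structures, the bonds that change, the level and the medium. It saw no number of the calculation. I start where it started, with the reaction as drawn: `C/[N:2]=[C:6](/C)[CH:3](C)[CH:4](O)[NH2:7]>>[H]/[N:7]=[CH:4]\O.C[NH:2]/[C:6](C)=[CH:3]\C`.

I read the reactant atom by atom. N2 carries a methyl group and is double-bonded to C6. C6 carries a methyl group and is joined to C3. C3 carries a methyl group and is joined to C4. C4 carries the hydroxyl group and the amino nitrogen N7, and H7 sits on N7.

Now the changes. N2-H7 forms. N7-H7 breaks. C4-C3 breaks as well, and the molecule falls into two fragments. C4-N7 rises to a double bond. C3-C6 rises to a double bond. C6-N2 drops to a single bond. One fragment holds C4, N7 and the hydroxyl group: `[H]/N=C\O`. The other holds N2, C6 and C3: `C/C=C(/C)NC`. At the transition state the reacting atoms form a ring of six atoms.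

Next, the forecaster's reasoning. It thought the exposed lone pair on N2 would make a reasonable acceptor for H7. The forecaster expected the hydroxyl oxygen on C4 to stabilize the departing fragment. The forecaster reasoned that a carbon-carbon bond would be sacrificed for a carbon-nitrogen pi bond. It judged that the step would be somewhat uphill. It concluded that this kind of cleavage would need considerable thermal activation. It guessed a value for the barrier on those grounds.

The hydrogen came next. The forecaster reasoned that both ends of the transfer are nitrogen. It expected a nearly symmetric transfer, with H7 roughly shared between N7 and N2. It expected N7-H7 to stay slightly shorter than N2-H7. The forecaster reasoned that a somewhat uphill step with a synchronous cyclic geometry should put the transition state near the middle of the path.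

Now I open the calculation. What follows is electronic energy at B3LYP-D3(BJ)/def2-SVP in the gas phase wherever nothing else is named, with each barrier counted from the minimum at the reactant end of the path. I begin with the whole step, where the calculation has a reaction energy in electronic energy between the minima at the two ends of the path at B3LYP-D3(BJ)/def2-SVP in the gas phase that comes to 10.6 kcal/mol.

How high is the climb? The calculation returns a 51.2 kcal/mol barrier in electronic energy above the minimum at the reactant end of the path at M06-2X/def2-TZVP//B3LYP-D3(BJ)/def2-SVP in the gas phase. It also has a 52.8 kcal/mol barrier in electronic energy above the minimum at the reactant end of the path at ωB97M-V/def2-TZVP//B3LYP-D3(BJ)/def2-SVP in the gas phase. Then I come to a 44.5 kcal/mol barrier in electronic energy above the minimum at the reactant end of the path at B3LYP-D3(BJ)/def2-SVP in the gas phase. The blind forecast of 40.0 kcal/mol for the barrier in electronic energy above the minimum at the reactant end of the path at B3LYP-D3(BJ)/def2-SVP in the gas phase came out 4.5 kcal/mol too low.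

I turn to the hydrogen. The reactant end of the path has an N7-H7 distance of 1.02 Å at the reactant end of the path. The transition state has an N7-H7 distance of 1.17 Å at the transition state. The forecast of 1.26 Å for N7-H7 came out 0.09 Å too long, which counts as a hit.

Now the receiving nitrogen. The optimised transition state has an N2-H7 distance of 1.46 Å. The forecast of 1.32 Å for N2-H7 came out 0.14 Å too short. The path ends with an N2-H7 distance of 1.01 Å at the product end of the path.

Now the carbon skeleton. Here I read a C4-C3 distance of 1.55 Å at the reactant end of the path, and then a C4-C3 distance of 2.43 Å at the transition state.

What about the charges? By bond order is meant the Wiberg bond order in the IAO basis, by charge the IAO charge. N2 carries -0.29 e on N2 at the reactant end of the path, and then -0.42 e on N2 at the transition state. N7 carries -0.55 e on N7 at the reactant end of the path, and then -0.48 e on N7 at the transition state.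

How far has each bond come? The three forming and breaking bonds show an N2-H7 bond order of 0.29, an N7-H7 bond order of 0.60 and a C4-C3 bond order of 0.28. The skeleton bonds show a C4-N7 bond order of 1.40, a C3-C6 bond order of 1.46 and a C6-N2 bond order of 1.37. N2-H7 stands at 31% of its change in bond order. N7-H7 stands at 35% of its change in bond order. C4-C3 stands at 71% of its change in bond order. The transition state is less synchronous than the forecaster expected, with C4-C3 cleavage ahead of the hydrogen transfer. The path runs in one stage. The three forming and breaking bonds have made 46% of their change in bond order on average at the transition state. The blind forecast that the transition state would be central holds: this is a central transition state.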